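In `CS/[CH:2]=[CH:8]/[CH:6]=[CH2:4].c1cc(C[CH:9]=[O:1])ccn1>>CS[C@H:2]1[CH:8]=[CH:6][CH2:4][C@@H:9](Cc2ccncc2)[O:1]1`, a methylthio group sits on C2, one terminus of the diene, and the other terminus, C4, is a bare methylene end. The aldehyde carbon C9, double-bonded to O1, carries a methylene group that leads to a pyridine ring. The step drawn here, read from left to right, is a hetero-Diels-Alder reaction of a diene with a heterodienophile. Two bonds form, C4-C9 and C2-O1. C6-C8 rises to a double bond, while C4-C6, C8-C2 and C9-O1 each drop to a single bond. The product `CS[C@H:2]1[CH:8]=[CH:6][CH2:4][C@@H:9](Cc2ccncc2)[O:1]1` is a six-membered ring that holds O1 and keeps the methylthio group on C2.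

The forecaster reasoned that the methylthio group would raise the diene's frontier orbital and concentrate electron density at C4. The forecaster thought the pyridylmethyl arm would activate the carbonyl only weakly. The forecaster reasoned that a carbonyl pi bond would be a poorer dienophile than a carbon-carbon pi bond, so it expected a barrier above that of all-carbon cases. The forecaster argued that trading two pi bonds for two sigma bonds should release energy, but it expected less release than in an all-carbon case because the carbonyl pi bond given up would be strong.

Unless something else is named, barriers are counted from the separated molecules and given in electronic energy, in the gas phase, at ωB97M-V/def2-TZVP//B3LYP-D3(BJ)/def2-SVP. The calculation finds a barrier that comes to 17.8 kcal/mol in electronic energy above the separated molecules at ωB97M-V/def2-TZVP//B3LYP-D3(BJ)/def2-SVP in the gas phase. The blind forecast of 22.0 kcal/mol for the barrier in electronic energy above the separated molecules at ωB97M-V/def2-TZVP//B3LYP-D3(BJ)/def2-SVP in the gas phase was 4.2 kcal/mol too high.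

One correction on, the step shows a barrier that comes to 20.7 kcal/mol in electronic energy with zero-point energy above the separated molecules at ωB97M-V/def2-TZVP//B3LYP-D3(BJ)/def2-SVP in the gas phase. Next stands a barrier that comes to 19.3 kcal/mol in enthalpy above the separated molecules at ωB97M-V/def2-TZVP//B3LYP-D3(BJ)/def2-SVP in the gas phase. The step then carries a barrier that comes to 36.3 kcal/mol in free energy (harmonic, 1 atm) above the separated molecules at ωB97M-V/def2-TZVP//B3LYP-D3(BJ)/def2-SVP in the gas phase. The treatment of low modes after Grimme gives each vibration an entropy between that of a harmonic oscillator and that of a free rotor, closer to the rotor the softer the vibration, while zero-point energy and enthalpy stay harmonic. With that treatment the step has a barrier that comes to 36.3 kcal/mol in free energy (low modes after Grimme, 1 atm) above the separated molecules at ωB97M-V/def2-TZVP//B3LYP-D3(BJ)/def2-SVP in the gas phase. The change of standard state yields a barrier that comes to 34.4 kcal/mol in free energy (harmonic, 1 M) above the separated molecules at ωB97M-V/def2-TZVP//B3LYP-D3(BJ)/def2-SVP in the gas phase. With the low modes treated as above, the step has a barrier that comes to 34.5 kcal/mol in free energy (low modes after Grimme, 1 M) above the separated molecules at ωB97M-V/def2-TZVP//B3LYP-D3(BJ)/def2-SVP in the gas phase.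

The geometries can also be kept while the method changes. Level after level on the same structures (the saddle point and the minima on both sides, from B3LYP-D3(BJ)/def2-SVP), the barrier in electronic energy above the separated molecules in the gas phase reads 10.3 kcal/mol at B3LYP-D3(BJ)/def2-SVP, 14.6 kcal/mol at B3LYP-D3(BJ)/def2-TZVP, 15.1 kcal/mol at ωB97X-D/6-311+G(d,p), 17.6 kcal/mol at ωB97X-D/def2-TZVP and 17.8 kcal/mol at ωB97M-V/def2-TZVP. Counted against the geometry's own level, from B3LYP-D3(BJ)/def2-SVP to B3LYP-D3(BJ)/def2-TZVP//B3LYP-D3(BJ)/def2-SVP the barrier, counted from the separated molecules, rises by 4.3 kcal/mol; both barriers are in electronic energy in the gas phase. Next, from B3LYP-D3(BJ)/def2-SVP to ωB97X-D/6-311+G(d,p)//B3LYP-D3(BJ)/def2-SVP the barrier, counted from the separated molecules, rises by 4.8 kcal/mol; both barriers are in electronic energy in the gas phase. Finally in this series, from B3LYP-D3(BJ)/def2-SVP to ωB97X-D/def2-TZVP//B3LYP-D3(BJ)/def2-SVP the barrier, counted from the separated molecules, rises by 7.3 kcal/mol; both barriers are in electronic energy in the gas phase.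

The medium comes last: the barrier, counted from the separated molecules, rises by 1.3 kcal/mol on the way from the gas phase into a conductor-like polarizable continuum model of toluene, at B3LYP-D3(BJ)/def2-SVP, in electronic energy. Under a second model, the barrier, counted from the separated molecules, rises by 1.9 kcal/mol on the way from the gas phase into the SMD (solvation model based on density) continuum model of toluene, at B3LYP-D3(BJ)/def2-SVP, in electronic energy. A second solvent comes next, and the barrier, counted from the separated molecules, rises by 2.5 kcal/mol on the way from the gas phase into a conductor-like polarizable continuum model of acetonitrile, at B3LYP-D3(BJ)/def2-SVP, in electronic energy. Under its second model, the barrier, counted from the separated molecules, rises by 2.9 kcal/mol on the way from the gas phase into the SMD (solvation model based on density) continuum model of acetonitrile, at B3LYP-D3(BJ)/def2-SVP, in electronic energy.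

The path ends with a reaction energy that comes to -23.4 kcal/mol in electronic energy between the minima at the two ends of the path at ωB97M-V/def2-TZVP//B3LYP-D3(BJ)/def2-SVP in the gas phase. The geometry's own level gives a reaction energy that comes to -18.9 kcal/mol in electronic energy between the minima at the two ends of the path at B3LYP-D3(BJ)/def2-SVP in the gas phase. The step also shows a reaction energy that comes to -30.3 kcal/mol in electronic energy between the separate, relaxed molecules of the two sides at ωB97M-V/def2-TZVP//B3LYP-D3(BJ)/def2-SVP in the gas phase. The blind forecast of -20.0 kcal/mol for the reaction energy in electronic energy between the separate, relaxed molecules of the two sides at ωB97M-V/def2-TZVP//B3LYP-D3(BJ)/def2-SVP in the gas phase was 10.3 kcal/mol too high.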